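`C/[C:8](C1CCCC1)=[S+:1]\[O-:5].CC(=O)[C:4]#[CH:7]`

Ring to watch: C8, S1, O5, C4, C7, the five reacting atoms of this one step. The whole thing as drawn: `C/[C:8](C1CCCC1)=[S+:1]\[O-:5].CC(=O)[C:4]#[CH:7]>>CC(=O)[C:4]1=[CH:7][C@@:8](C)(C2CCCC2)[S:1][O:5]1`.

Notes on the partners. One is `C/[C:8](C1CCCC1)=[S+:1]\[O-:5]`. C8 carries a methyl group and a cyclopentyl group and has a double bond to S1, and S1 carries O5. The formal charges sit on that sulfur-oxygen pair: plus on S1, minus on O5. As drawn, the cyclopentyl group is trans to O5 and the methyl group is cis to it. These three atoms, C8, S1 and O5, make up one side of the ring.

The other partner is `CC(=O)[C:4]#[CH:7]`, with a triple bond between C4 and C7. C7 is the open end of it and bears one hydrogen. C4 is the substituted end and bears an acetyl group, attached through its carbonyl carbon. These two carbons make up the other side of the ring.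

Now the reaction. Two new bonds close the ring: C8-C7 forms at one end and O5-C4 forms at the other. In the same step, C8-S1 drops to a single bond and C7-C4 drops to a double bond. S1-O5 is drawn single on both sides of the arrow. The acetyl, methyl and cyclopentyl groups take part in none of these bond changes.

The product is `CC(=O)[C:4]1=[CH:7][C@@:8](C)(C2CCCC2)[S:1][O:5]1`, a neutral ring of five atoms with S1 and O5 as neighbours. Going round it: O5, S1, C8, C7, C4, and back to O5. The acetyl group stays on C4, which now has O5 as a neighbour. C7 keeps its hydrogen and is now bonded to C8. The methyl and cyclopentyl groups both stay on C8, which also bears S1 and C7 and is drawn as a stereocentre.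

For this reaction's class there is a card, counted over 43 reactions that we computed ourselves; as drawn, each is a 1,3-dipolar cycloaddition of a sulfine (a thiocarbonyl oxide) to an alkyne, and each has a path that joins its two ends; all of them are computed here along the path that bonds the substituted carbon of the alkyne to the oxygen end of the dipole, and vary in the group trans to the oxygen on the thiocarbonyl S-oxide's methyl-bearing carbon and in the group on the triple bond. Energies are electronic energies at ωB97M-V/def2-TZVP//B3LYP-D3(BJ)/def2-SVP in the gas phase; a barrier counts from the separated molecules. On the card the middle eight tenths of the barriers run from 18.5 kcal/mol to 23.8 kcal/mol, around a median of 21.2 kcal/mol. With each member left out in turn, the median of the others misses its barrier by 1.7 kcal/mol on the mean and comes within two kcal/mol for 60% of them. The card's estimate for this reaction, made without it, comes to 21.3 kcal/mol. Calculated, the barrier is 18.4 kcal/mol. Against the card's middle eight tenths this barrier lies at the span's lower edge. The estimate is 2.9 kcal/mol too high; this miss is larger than the card's mean error, 1.7 kcal/mol. At the saddle point, C8-C7: between 2.06 Å and 2.26 Å in eight of ten of the card's reactions, 2.13 Å by the card's estimate, 2.08 Å in the calculation; O5-C4: between 2.08 Å and 2.44 Å in eight of ten of the card's reactions, 2.28 Å by the card's estimate, 2.38 Å in the calculation. By how far its bonds have changed, this is an early transition state.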